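Let us start with what we can draw. On the board we have two molecules, the diene `O=c1cccco1` and the alkene `C=Cc1ccc(C)cc1`, and with labels on the reacting atoms the reaction is `O=c1o[cH:3][cH:5][cH:6][cH:2]1.Cc1ccc([CH:7]=[CH2:8])cc1>>Cc1ccc([C@H:7]2[C@@H:2]3C(=O)O[C@@H:3]([CH:5]=[CH:6]3)[CH2:8]2)cc1`. In the ring, C2 sits next to the carbonyl carbon and C3 carries the ring oxygen, with C6 and C5 running between them. On the alkene, C7 carries the 4-methylphenyl group and C8 is a bare methylene end. Two bonds form, C2-C7 and C3-C8. In the product, C6-C5 rises to a double bond and C2-C6, C3-C5 and C7-C8 drop to single bonds.

Now we make one change. The alkene `[CH2:8]=[CH:7]Cl` brings chlorine onto C7 in place of the 4-methylphenyl group, and C8 and the ring stay as they are. The change sits directly on an atom that gains a bond.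

What should such a swap do? The forecaster reasoned that the aryl ring would conjugate strongly with C7 and would narrow the frontier orbital gap with the diene. It expected the ring to stabilise the character that builds at C7. It reasoned that chlorine would withdraw inductively and conjugate only weakly through its lone pairs. It judged that chlorine would stabilise that character far less and would do less for the orbital gap. The forecaster concluded that the 4-methylphenyl member should have the lower barrier by a clear margin.

Energies are given in electronic energy at ωB97M-V/def2-TZVP//B3LYP-D3(BJ)/def2-SVP in the gas phase and a barrier is counted from the separated molecules, unless something else is named. The blind forecast that the 4-methylphenyl member would have the lower barrier holds: the barrier in electronic energy above the separated molecules at ωB97M-V/def2-TZVP//B3LYP-D3(BJ)/def2-SVP in the gas phase for the 4-methylphenyl member, 18.0 kcal/mol, is lower than that for the chloro member, 21.4 kcal/mol. As for the size of the gap, the blind forecast of 3.0 kcal/mol for the gap by which the 4-methylphenyl member would lie below the other, both barriers taken in electronic energy above the separated molecules at ωB97M-V/def2-TZVP//B3LYP-D3(BJ)/def2-SVP in the gas phase, came out 0.4 kcal/mol too small, which counts as a hit. From one member to the other, the barrier in electronic energy above the separated molecules at ωB97M-V/def2-TZVP//B3LYP-D3(BJ)/def2-SVP in the gas phase of the chloro member lies 3.4 kcal/mol above that of the 4-methylphenyl member.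

Let us look at the two transition states. The group sits on C7. The bond we ask about is C2-C7, and we set C3-C8 beside it. The charges are IAO charges and the bond orders are of Wiberg's kind, in the IAO basis, at B3LYP-D3(BJ)/def2-SVP. At the transition state of the 4-methylphenyl member, C2-C7 is less advanced than C3-C8. How evenly do the two new bonds come in across the pair? The synchronicity at the transition state of the chloro member, 0.86, is larger than that at the transition state of the 4-methylphenyl member, 0.68. For the overall progress and for three of the reacting carbons, the two members are about the same in the mean share of their change in bond order that the two forming bonds have made, the charge on C2, the charge on C3 and the charge on C8, all at the transition state. That leaves C7 itself, the atom with the group, and the calculation has a charge of -0.11 e on C7 at the transition state of the 4-methylphenyl member beside a charge of -0.13 e on C7 at the transition state of the chloro member.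

Where does each step end? The reaction energy in electronic energy between the separate, relaxed molecules of the two sides at ωB97M-V/def2-TZVP//B3LYP-D3(BJ)/def2-SVP in the gas phase for the 4-methylphenyl member, -29.1 kcal/mol, is higher than that for the chloro member, -31.3 kcal/mol.

We come back to the barriers once more, and the barrier in electronic energy above the separated molecules at B3LYP-D3(BJ)/def2-SVP in the gas phase for the 4-methylphenyl member, 13.3 kcal/mol, is lower than that for the chloro member, 17.2 kcal/mol.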